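Start with the two partners side by side and every bond still as drawn. One is `C=[C-:4][NH+:7]=[C:2](C)C`: C4 carries a formal negative charge and is bonded to N7, N7 carries the positive charge and one hydrogen, and N7 is drawn with a double bond to C2, which holds two methyl groups. The other is `[H]/N=[CH:3]\N`, a small amidine in which C3 sits between the imine nitrogen and the amino group and bears the hydrogen H3.

The product is `[H]/N=[C:3](\N)[C:2](C)(C)[NH:7][CH:4]=C`. Reading it against the starting materials tells me what has to happen. H3 leaves C3, so C3-H3 breaks. H3 ends up on C4, so C4-H3 forms. C3 becomes attached to the carbon with the two methyl groups, so C2-C3 forms. And C2-N7 drops to a single bond, which leaves N7 as a plain amine nitrogen between a quaternary carbon and a vinyl group. The formal charges are gone in the product.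

That leaves me with practical questions. Is this one event or is there a stop on the way? Does the hydrogen let go of C3 while C4 takes hold of it, or is there a gap between the two? Where on the path does the top of the hill sit, and how high is it?

Two conventions are needed. For the bonds, by bond order is meant the Wiberg bond order in the IAO basis. For the energies, barriers are counted from the complex of the two partners; unless something else is named they are given in electronic energy, in the gas phase, at B3LYP-D3(BJ)/def2-SVP.

Now walk along the path, watching H3 and the gap between C2 and C3. At a point near the reactant end, 24% into the stretch of the path in which the bonds change, the electronic energy at B3LYP-D3(BJ)/def2-SVP in the gas phase stands at 12.7 kcal/mol above the complex of the two partners; C4-H3 is 1.89 Å long (bond order 0.10), C2-C3 is 2.59 Å long (0.06), C3-H3 is 1.11 Å long (0.82).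

The next thing to look for is the summit. In the calculation the transition state lies at 52% of the stretch of the path in which the bonds change, and judged by how far the bond changes have come, the transition state is early. The climb to that summit comes out as a barrier in electronic energy above the complex of the two partners at B3LYP-D3(BJ)/def2-SVP in the gas phase that comes to 20.7 kcal/mol. A second energy evaluation on the same geometries yields a barrier in electronic energy above the complex of the two partners at ωB97M-V/def2-TZVP//B3LYP-D3(BJ)/def2-SVP in the gas phase that comes to 22.1 kcal/mol.

What about a stop on the way? As computed, the path runs in one stage.

Then the hydrogen, which has one bond to give up and one to make. Here along the path C3-H3 and C4-H3 change together, and at the transition state, C4-H3 and C3-H3 are about equally far along.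

What remains is the product end, where the thing to check is where H3 sits and how close C3 has come to C2. There, 96% into the stretch of the path in which the bonds change, the electronic energy at B3LYP-D3(BJ)/def2-SVP in the gas phase stands at 29.5 kcal/mol below the complex of the two partners; C4-H3 is 1.10 Å long (bond order 0.91), C2-C3 is 1.83 Å long (0.80), C3-H3 is 2.15 Å long (0.02).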